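The question is which bonds change in this step, how far its barrier is corrected, and what margin to keep on a further step of its class. In the drawing `C[Si](C)(C)O[C@H]1C[C@:9]2(C)[N:1]=[N:3][C@H:2]1[N:5]=[N:6]2>>C[Si](C)(C)O[C@H]1C[C:9](C)=[N:1][N:3]=[CH:2]1.[N:5]#[N:6]`, a methyl group sits on C9, a hydrogen sits on C2, and a trimethylsilyloxy group sits on the ring carbon next to C2. The step drawn here, read from left to right, is a retro-Diels-Alder loss of dinitrogen from the bridged adduct of an azine and an alkene or allene. The reactant is a bicycle with bridgeheads C9 and C2, joined by three bridges of two atoms each: N1-N3, drawn double; N6-N5, drawn double; and a carbon pair, made of a methylene group on C9 and the carbon with the trimethylsilyloxy group on C2. The bridge N6-N5 leaves as dinitrogen: C9-N6 breaks, N5-C2 breaks, and N6-N5 becomes a triple bond. In the ring that remains, C9-N1 rises to a double bond, C2-N3 rises to a double bond, and N3-N1 drops to a single bond. The product is a six-membered ring in which C9 now bears the methyl group, the methylene carbon and N1, and C2 bears its hydrogen, the oxygen-bearing carbon and N3. The two barriers are taken from the reactant at its lowest located minimum; one level serves throughout, B3LYP-D3(BJ)/def2-SVP in the gas phase, for geometries and harmonic frequencies too; in this class one molecule passes through the saddle point. At absolute zero the vibrations still hold energy, the zero-point energy; its change up to the saddle point corrects the electronic barrier. For this step the calculation gives 9.2 kcal/mol in electronic energy and 7.3 kcal/mol with zero-point energy: its correction is -1.9 kcal/mol. The class is counted over 562 steps: their median correction is -1.9 kcal/mol, and four in five of them fall between -2.0 kcal/mol and -1.7 kcal/mol; the step told here lies inside that range. To estimate a further step of this class, take 1.9 kcal/mol off its electronic barrier and expect to be within 0.2 kcal/mol, as for at least four in five counted steps. For this step the median correction gives 7.3 kcal/mol, the computed barrier 7.3 kcal/mol: a gap of 0.0 kcal/mol, inside the margin.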